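Frontier orbital energies open the reading of this pair, in which partner A is `[CH:8]#[C:5][CH2:1][B:3]1OCCO1`, which bears C1, B3, C5 and C8, and partner B is `[O:9]=[CH:6]Cc1ccoc1`, which bears C6 and O9. The calculation places the HOMO of partner A at -6.9 eV at B3LYP-D3(BJ)/def2-SVP and the LUMO of partner A at 1.0 eV at B3LYP-D3(BJ)/def2-SVP. Beside these stand the HOMO of partner B at -6.5 eV at B3LYP-D3(BJ)/def2-SVP and the LUMO of partner B at -0.8 eV at B3LYP-D3(BJ)/def2-SVP. The step to follow is `C1CO[B:3]([CH2:1][C:5]#[CH:8])O1.c1cc(C[CH:6]=[O:9])co1>>c1cc(C[C@@H:6]([CH:8]=[C:5]=[CH2:1])[O:9][B:3]2OCCO2)co1`. As drawn, from left to right, this step is a propargylboration of an aldehyde, in which the far end of the triple bond takes the carbonyl carbon over a ring of six. In the drawing, B3 sits in a five-membered ring with two oxygen atoms and also bears the methylene carbon C1, which is joined to C5, the inner carbon of the triple bond, with C8 as its terminal carbon. C6 is the aldehyde carbon, double-bonded to O9 and attached to a methylene group on a furan ring. Two new bonds form, C8-C6 and B3-O9, and C1-B3 breaks. C5-C1 rises to a double bond, C5-C8 drops from a triple to a double bond and O9-C6 drops to a single bond. Which way do electrons move between the two molecules, and how far has each bond come on the way to the product?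

For the orbitals, the gap from the HOMO of partner A to the LUMO of partner B at B3LYP-D3(BJ)/def2-SVP, 6.1 eV, is smaller than the gap from the HOMO of partner B to the LUMO of partner A at B3LYP-D3(BJ)/def2-SVP, 7.5 eV. Bond orders are Wiberg bond orders in the IAO basis and charges are IAO charges, at B3LYP-D3(BJ)/def2-SVP. At the saddle point, partner B has given up 0.12 e of charge at the transition state, and partner A has taken up 0.12 e of charge at the transition state. This structure, with a single imaginary frequency of 288i cm-1, has its reacting atoms in a ring of six atoms. What are the distances there? The optimised geometry has 2.20 Å for C8-C6 and 1.53 Å for B3-O9 and 1.74 Å for C1-B3 at the transition state. How far has each bond travelled? C8-C6 has made 30% of its change in bond order, B3-O9 has made 62% of its change in bond order, and C1-B3 has made 29% of its change in bond order. B3-O9 is further along than C8-C6 at the transition state, and B3-O9 is further along than C1-B3 at the transition state. As for the sequence, along the path B3-O9 changes before C1-B3. Where does this point lie between the two ends? The path has a single stage, and the transition state is central.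

What does it cost to bend each partner into shape, and how high is the barrier? The level is ωB97M-V/def2-TZVP//B3LYP-D3(BJ)/def2-SVP in the gas phase, the energies are given in free energy (low modes after Grimme, 1 atm) and a barrier is counted from the complex of the two partners, unless something else is named. In the calculation, the electronic distortion energy of partner A at B3LYP-D3(BJ)/def2-SVP in the gas phase, 40.1 kcal/mol, is larger than that of partner B, 11.3 kcal/mol. Opposite this cost stands an electronic interaction energy of -52.3 kcal/mol between the two distorted partners at the transition state at B3LYP-D3(BJ)/def2-SVP in the gas phase. The climb itself comes out as a barrier that comes to 14.7 kcal/mol in free energy (low modes after Grimme, 1 atm) above the complex of the two partners at ωB97M-V/def2-TZVP//B3LYP-D3(BJ)/def2-SVP in the gas phase. The step closes with a -31.5 kcal/mol reaction energy in free energy (low modes after Grimme, 1 atm) between the minima at the two ends of the path at ωB97M-V/def2-TZVP//B3LYP-D3(BJ)/def2-SVP in the gas phase.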